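`CC[S@@:5](=O)[O:7][CH2:9][C:2]#[C:8]c1ccccc1F`

A ring of five atoms, S5, O7, C9, C2 and C8, is where the bonds change in `CC[S@@:5](=O)[O:7][CH2:9][C:2]#[C:8]c1ccccc1F>>CC[S:5](=O)(=[O:7])[C:8](c1ccccc1F)=[C:2]=[CH2:9]`. As drawn, from left to right, this step is a [2,3] rearrangement of a propargyl sulfinate to an allenyl sulfone. Sulfur carries an ethyl group, a doubly bonded oxygen and O7. C9 is a methylene group between O7 and the alkyne carbon C2, and the other alkyne carbon, C8, bears an ortho-fluorophenyl ring. The drawn structures demand that C8-S5 forms and C9-O7 breaks. Around these two, C2-C9 rises to a double bond, O7-S5 rises to a double bond and C8-C2 drops to a double bond, and C2 becomes the central carbon of an allene. For following these bonds along the path, the charges are IAO charges and the bond orders are of Wiberg's kind, in the IAO basis, at B3LYP-D3(BJ)/def2-SVP. Does the bond change run through one stage or through several? Which of the two bonds, C8-S5 or C9-O7, moves first? Along the path the bonds change in one stage, and along the path C8-S5 changes before C9-O7. The optimised saddle point has lengths of 1.92 Å for C8-S5 and 1.70 Å for C9-O7 at the transition state. The reference points for these two bonds are a C8-S5 distance of 1.82 Å at the product end of the path and a C9-O7 distance of 1.43 Å at the reactant end of the path. How far has each bond come in terms of bond order? C8-S5 has covered 92% of the way to its product bond order at the transition state, and C9-O7 has covered 38% of the way to its product bond order. The two forming and breaking bonds have made 65% of their change in bond order on average, with a synchronicity of 0.59 at the transition state. The saddle point is late. Where does charge move as sulfur takes up the alkyne carbon? S5 starts with a charge of 1.22 e on S5 at the reactant end of the path and stands at a charge of 1.70 e on S5 at the transition state. C8 starts with a charge of -0.04 e on C8 at the reactant end of the path and stands at a charge of -0.22 e on C8 at the transition state. How high is the climb to this saddle point, and where does the step end? For the energies, here the level is ωB97M-V/def2-TZVP//B3LYP-D3(BJ)/def2-SVP in the gas phase, energies are told in electronic energy with zero-point energy and a barrier is measured from the minimum at the reactant end of the path, save where something else is named. The climb comes out as a 24.9 kcal/mol barrier in electronic energy with zero-point energy above the minimum at the reactant end of the path at ωB97M-V/def2-TZVP//B3LYP-D3(BJ)/def2-SVP in the gas phase. The step ends with a -12.9 kcal/mol reaction energy in electronic energy with zero-point energy between the minima at the two ends of the path at ωB97M-V/def2-TZVP//B3LYP-D3(BJ)/def2-SVP in the gas phase.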